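Which bonds between the labelled atoms have to be made and broken in `CC(C)O[C:3](=[CH2:7])[N-:5][N+:8]#[C:9]c1ccccc1>>CC(C)O[C:3]1=[N:5][N:8]=[C:9](c2ccccc2)[CH2:7]1`, and how high is the barrier of this step?

As drawn, from left to right, this step is a 1,5-electrocyclisation of an N-vinyl nitrile imine.

The bond to be made is C9-C7: it forms between the two ends of the open chain of five atoms C7, C3, N5, N8, C9. No bond breaks in the drawing, and three drawn bonds change their order. N5-C3 rises to a double bond. C3-C7 drops to a single bond. C9-N8 drops from a triple bond to a double bond. N5-N8 is drawn as a single bond on both sides.

The reactant is neutral overall and carries two formal charges, a minus on N5 and a plus on N8. C3 has three neighbours: the oxygen of the isopropoxy group, C7 and N5. C7 is a methylene carbon at the outer end of the vinyl unit, with two hydrogens and C3 as its one heavy neighbour. N5 has two neighbours in the chain, C3 and N8, and N8 has two as well, N5 and C9. C9 bears the phenyl group, attached directly, and has N8 as its other neighbour. The phenyl group and the isopropyl group lie outside the reacting atoms: neither holds a bond among those that change. No hydrogen changes place.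

The product holds a new five-membered ring and has no formal charges. In that ring, C9 bears the phenyl group and has C7 as a new neighbour, C7 is a methylene carbon between C3 and C9, and C3 still bears the isopropoxy group.

Both barriers count from the reactant at its lowest located minimum, at B3LYP-D3(BJ)/def2-SVP, with geometries and harmonic frequencies of that level, as an ideal gas at 298.15 K and 1 atm; in this class one molecule passes through the saddle point. A Gibbs free energy of activation adds to the electronic barrier the changes in zero-point energy, thermal enthalpy and, times minus the temperature, entropy. This reaction's barrier: 14.6 kcal/mol in electronic energy, 15.5 kcal/mol in free energy; the correction is +0.9 kcal/mol. One molecule keeps its translation and nearly all its rotation: the entropy term alone comes to +2.1 kcal/mol. 99 reactions of the class are counted: their median correction is +0.7 kcal/mol, and four of five run from -0.1 kcal/mol to +1.2 kcal/mol; here it lies inside that range. A margin of 0.8 kcal/mol around the electronic barrier plus 0.7 kcal/mol took in at least four in five of these reactions: keep it for a further reaction. 14.6 kcal/mol plus 0.7 kcal/mol makes 15.3 kcal/mol; computed: 15.5 kcal/mol; the gap, 0.2 kcal/mol, lies inside the margin.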